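The groups on and next to the reacting atoms can be read off the reaction as drawn: `C[C:8](/[CH:1]=[N:3]/c1ccc(OC(F)(F)F)cc1)=[N+:4]=[N-:6]>>C[c:8]1[cH:1][n:3](-c2ccc(OC(F)(F)F)cc2)[n:6][n:4]1`. As drawn, from left to right, this step is a ring closure of an alpha-diazoimine to a 1,2,3-triazole. The reactant holds the chain N6, N4, C8, C1, N3. At one end of it stands the diazo group: N6 is its terminal nitrogen and bears the formal negative charge, while N4 is its inner nitrogen, bears the formal positive charge and is joined to C8 by a double bond. C8 carries a methyl group as its one substituent beyond the chain, and it has no hydrogen. C1 bears one hydrogen and is joined to C8 by a single bond and to N3 by a double bond. At the other end, N3 is the imine nitrogen and carries a phenyl ring, which holds a trifluoromethoxy group para to N3. That phenyl ring is the one ring in the reactant. N3 and N6, the two ends of the chain, are unbonded in the reactant. One bond forms in this step, N3-N6, and it joins the two ends of the chain, so a five-membered ring closes. C1-C8, drawn single in the reactant, gains double-bond character. N3-C1, drawn double in the reactant, drops to a single bond, and so does C8-N4. No hydrogen moves between atoms and no atom is lost, so reactant and product are isomers. The product has a new triazole ring in which N3 carries the phenyl ring, C1 its hydrogen and C8 its methyl group; N4 and N6 stand in the ring as unsubstituted nitrogens, and every atom of the product is drawn neutral. Barriers from the minimum at the reactant end of the path, in electronic energy, in the gas phase, on geometries optimised at B3LYP-D3(BJ)/def2-SVP. This step's barrier reads 11.3 kcal/mol at M06-2X/def2-TZVP and 9.1 kcal/mol at ωB97M-V/def2-TZVP, a move by -2.2 kcal/mol. That move has a median of -2.2 kcal/mol in its class (31 steps computed alike) and runs from -2.3 kcal/mol to -2.2 kcal/mol in eight of ten: this step lies at the upper edge of that span. What to allow for on a next step of this class computed alike: 0.1 kcal/mol around the barrier at M06-2X/def2-TZVP with the class's median added, as in eight of ten or more of these steps. For this step too the sum came within the allowance: 9.1 kcal/mol, 0.0 kcal/mol from its barrier at ωB97M-V/def2-TZVP; with nothing added the two barriers lie 2.2 kcal/mol apart; this step is itself among the 31 steps counted.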